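How much does the barrier of this step depend on the level of theory?

Start with the bonds in the reaction `C[c:1]1o[c:8](C)[cH:3][cH:2]1.C1CC1[CH:5]=[S:9]>>C[C@@:1]12O[C@@:8](C)([CH:3]=[CH:2]1)[S:9][C@@H:5]2C1CC1`: C1-C5 forms and C8-S9 forms. In the same step C5-S9 drops to a single bond, C1-C2 drops to a single bond, C3-C8 drops to a single bond, and C2-C3 rises to a double bond. The step drawn here, read from left to right, is a hetero-Diels-Alder reaction of a diene with a thiocarbonyl compound. The diene is `C[c:1]1[cH:2][cH:3][c:8](C)o1`, a five-membered ring with a methyl group on C1 and another on C8, and the ring oxygen joins those two carbons. The partner is `[S:9]=[CH:5]C1CC1`, where C5 carries a cyclopropyl group and one hydrogen and is double-bonded to S9. In the drawn product, the oxygen bridges C1 and C8, while C5 and S9 form a second bridge between them.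

The saddle point is exo, and at it the reacting atoms form a ring of six atoms. That saddle point and the minima on both sides were optimised at B3LYP-D3(BJ)/def2-SVP. Every other level here is a single point on those optimised structures. That leaves three questions for you and me. How high is the saddle point at the level of its own geometry? What does each other level give? How far does each of them lie from that first value?

Let us fix the convention before any energy appears: the level is B3LYP-D3(BJ)/def2-SVP in the gas phase, the energies are given in electronic energy and a barrier is counted from the separated molecules, unless something else is named. For the level of the geometry, the calculation finds a barrier that comes to 7.5 kcal/mol above the separated molecules, in electronic energy at B3LYP-D3(BJ)/def2-SVP in the gas phase. The first single point brings a barrier that comes to 18.9 kcal/mol above the separated molecules, in electronic energy at B3LYP/6-31G(d)//B3LYP-D3(BJ)/def2-SVP in the gas phase. With the same basis set and another functional, the value is a barrier that comes to 8.1 kcal/mol above the separated molecules, in electronic energy at M06-2X/6-31G(d)//B3LYP-D3(BJ)/def2-SVP in the gas phase. That second functional in another basis set reaches a barrier that comes to 11.0 kcal/mol above the separated molecules, in electronic energy at M06-2X/def2-TZVP//B3LYP-D3(BJ)/def2-SVP in the gas phase. The last single point keeps this basis set, takes a further functional and arrives at a barrier that comes to 10.4 kcal/mol above the separated molecules, in electronic energy at ωB97M-V/def2-TZVP//B3LYP-D3(BJ)/def2-SVP in the gas phase.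

Now for the two ends of the step. The level of the geometry reports a reaction energy that comes to -7.8 kcal/mol between the separate, relaxed molecules of the two sides, in electronic energy at B3LYP-D3(BJ)/def2-SVP in the gas phase. The first single point has a reaction energy that comes to 2.3 kcal/mol between the separate, relaxed molecules of the two sides, in electronic energy at B3LYP/6-31G(d)//B3LYP-D3(BJ)/def2-SVP in the gas phase. The second has a reaction energy that comes to -12.3 kcal/mol between the separate, relaxed molecules of the two sides, in electronic energy at M06-2X/6-31G(d)//B3LYP-D3(BJ)/def2-SVP in the gas phase. The third has a reaction energy that comes to -9.4 kcal/mol between the separate, relaxed molecules of the two sides, in electronic energy at M06-2X/def2-TZVP//B3LYP-D3(BJ)/def2-SVP in the gas phase. The fourth has a reaction energy that comes to -13.4 kcal/mol between the separate, relaxed molecules of the two sides, in electronic energy at ωB97M-V/def2-TZVP//B3LYP-D3(BJ)/def2-SVP in the gas phase.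

That brings us to your question itself, and we can take the barriers one level at a time, in the order used above. From B3LYP-D3(BJ)/def2-SVP to B3LYP/6-31G(d)//B3LYP-D3(BJ)/def2-SVP the barrier, counted from the separated molecules, rises by 11.4 kcal/mol; both barriers are in electronic energy in the gas phase. Next, from B3LYP-D3(BJ)/def2-SVP to M06-2X/6-31G(d)//B3LYP-D3(BJ)/def2-SVP the barrier, counted from the separated molecules, moves by 0.6 kcal/mol: the two values count as about the same; both barriers are in electronic energy in the gas phase. For the third single point, from B3LYP-D3(BJ)/def2-SVP to M06-2X/def2-TZVP//B3LYP-D3(BJ)/def2-SVP the barrier, counted from the separated molecules, rises by 3.5 kcal/mol; both barriers are in electronic energy in the gas phase. Finally, from B3LYP-D3(BJ)/def2-SVP to ωB97M-V/def2-TZVP//B3LYP-D3(BJ)/def2-SVP the barrier, counted from the separated molecules, rises by 2.9 kcal/mol; both barriers are in electronic energy in the gas phase.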